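`C[C:9]1=[CH:6][C@H:8]([B:5]2OCCO2)[CH:1]=[CH:3]1`

The drawn molecule holds two five-membered rings: an all-carbon ring and a ring of boron, two oxygen atoms and two carbons. C8 is the saturated carbon of the all-carbon ring, and it carries B5, the boron of the second ring, along with one hydrogen. Its ring neighbours are C6 and C1, each with one hydrogen. C6 is double-bonded to C9, which carries the methyl group, and C1 is double-bonded to C3, which closes the ring to C9. The step as drawn is `C[C:9]1=[CH:6][C@H:8]([B:5]2OCCO2)[CH:1]=[CH:3]1>>C[C:9]1=[CH:3][C@@H:1]([B:5]2OCCO2)[CH:8]=[CH:6]1`. B5-C1 forms and B5-C8 breaks. C8-C6 rises to a double bond and C3-C9 rises to a double bond, while C1-C3 drops to a single bond and C9-C6 drops to a single bond.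

The step drawn here, read from left to right, is a [1,5]-sigmatropic shift of a boryl group around a cyclopentadiene ring. The two sides of this step are mirror images of one molecule, which a drawing without stereo marks does not show: the step is degenerate.

The forecaster reasoned that C8 and C1 were equivalent with respect to the methyl group. From that symmetry one would expect a transition state midway along the path, with B5 bridging C8 and C1 at equal distances. The forecaster expected a single concerted stage through that transition state, with B5-C8 and B5-C1 changing together. The forecaster reasoned that the empty p orbital of boron should accept electron density from the diene in the bridged geometry. It reasoned that the two oxygen atoms should reduce that acceptor strength somewhat and that the step should remain facile.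

For the numbers that now come, unless something else is named, an energy here is an electronic energy at B3LYP-D3(BJ)/def2-SVP in the gas phase and a barrier is counted from the minimum at the reactant end of the path. Bond orders are Wiberg bond orders in the IAO basis.

The distances to watch run from B5 to C1 and C8, and in the calculation once 26% of the stretch of the path in which the bonds change lies behind, the electronic energy at B3LYP-D3(BJ)/def2-SVP in the gas phase has come to 7.9 kcal/mol above the minimum at the reactant end of the path; B5-C1 measures 2.08 Å (bond order 0.19), B5-C8 measures 1.61 Å (0.81).

Where does the transition state lie? The transition state lies at 49% of the stretch of the path in which the bonds change. The blind forecast that the transition state would be central holds: at the transition state the two forming and breaking bonds stand, on average, at 49% of their change in bond order; under 40% counts as early and over 60% as late, so it is central; the per cent of the stretch measures something else, the place on the way.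

Now the height of the saddle point. With the second functional, the climb comes out as a barrier of 14.0 kcal/mol above the minimum at the reactant end of the path, in electronic energy at ωB97M-V/def2-TZVP//B3LYP-D3(BJ)/def2-SVP in the gas phase. On the path itself the calculation has a barrier of 13.6 kcal/mol above the minimum at the reactant end of the path, in electronic energy at B3LYP-D3(BJ)/def2-SVP in the gas phase. The blind forecast of 15.0 kcal/mol for the barrier in electronic energy above the minimum at the reactant end of the path at B3LYP-D3(BJ)/def2-SVP in the gas phase was 1.4 kcal/mol too high, which counts as a hit.

Turning again to B5-C1 and B5-C8, once 50% of the stretch of the path in which the bonds change lies behind, the electronic energy at B3LYP-D3(BJ)/def2-SVP in the gas phase has come to 13.5 kcal/mol above the minimum at the reactant end of the path; B5-C1 measures 1.76 Å (bond order 0.53), B5-C8 measures 1.77 Å (0.51).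

From the point at 50% of that stretch the energy has 13.5 kcal/mol yet to fall to the minimum at the product end of the path. The calculation gives a 0.0 kcal/mol reaction energy between the minima at the two ends of the path, in electronic energy at B3LYP-D3(BJ)/def2-SVP in the gas phase.

In what sequence do B5-C1 and B5-C8 change? The blind forecast that the two bonds would change together along the path is left without a verdict here.

The forecast that the path would run in one stage holds: along the path the bonds change in one stage.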